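Student: If somebody sees only the drawn structures of this addition, how close can an estimate of the barrier and of the transition state come?

Tutor: Let us start with what the forecaster had in hand. It saw the two reactants, `[CH4:5]` and `C=[C:7]=[N:8]C(C)=O`, the product `C=[C:7]([CH3:5])[NH:8]C(C)=O`, the list of bonds that change, and the method and medium to be used. It saw no energy, no distance and no bond order from the calculation. The names come next: partner A is `[CH4:5]`, which bears H5 and C5, and partner B is `C=[C:7]=[N:8]C(C)=O`, which bears C7 and N8. Read off the drawings, C5-C7 forms, N8-H5 forms and C5-H5 breaks. The reacting atoms H5, C5, C7 and N8 form a ring of four atoms at the transition state.

From there the forecaster reasoned toward a barrier. It reasoned that the carbon-hydrogen bond to be given up is strong and nonpolar and has no directing group. The forecaster thought that the acetyl group on the nitrogen would make the central carbon a better site of attack, while it would also make the nitrogen a poorer base. It reasoned that one strong bond would have to break while two new ones are built through a four-membered arrangement with poor overlap. The forecaster concluded that the barrier should amount to a good part of the strength of that carbon-hydrogen bond.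

Then came the look of the transition state. The forecaster judged that the product should be the more stable side, so the saddle point should not come late. It argued that a barrier of this intrinsic kind in a four-centre geometry would put the saddle point near the middle. The breaking bond was expected to be clearly stretched, and the new bond to nitrogen was expected to be still elongated.

Now to the calculation, geometry ahead of energy. The hydrogen starts on carbon, with a C5-H5 distance of 1.10 Å at the reactant end of the path. The optimised saddle point has a C5-H5 distance of 1.26 Å at the transition state. For this bond, the forecast of 1.40 Å for C5-H5 is 0.14 Å longer than the calculated value and counts as a hit. On the other side of the hydrogen, the same structure shows an N8-H5 distance of 1.47 Å. The forecast of 1.30 Å for N8-H5 is 0.17 Å shorter than the calculated value. The carbon-carbon contact is found as a C5-C7 distance of 1.88 Å. The motion across the saddle point has a single imaginary frequency of 1482i cm-1.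

How far has each bond come? A word on terms: by bond order is meant the Wiberg bond order in the IAO basis, by charge the IAO charge, at B3LYP-D3(BJ)/def2-SVP. In these terms, C5-H5 has made 60% of its change in bond order at the transition state, and C5-C7 has made 52% of its change in bond order. For the bond to nitrogen, N8-H5 has made 23% of its change in bond order. Over all three, on average the three forming and breaking bonds stand at 45% of their change in bond order. As to where the saddle point lies, the blind forecast that the transition state would be central holds: the saddle point is central.

The energy remains. The convention is this: energies are given in electronic energy at ωB97M-V/def2-TZVP//B3LYP-D3(BJ)/def2-SVP in the gas phase, unless something else is named, and a barrier is counted from the complex of the two partners. Between its two ends the path has a -32.3 kcal/mol reaction energy in electronic energy between the minima at the two ends of the path at ωB97M-V/def2-TZVP//B3LYP-D3(BJ)/def2-SVP in the gas phase. A split of the climb into parts is also at hand: the 25.5 kcal/mol of electronic energy to distort partner A, the 39.5 kcal/mol of electronic energy to distort partner B and the electronic interaction energy of 7.9 kcal/mol between them add up to the barrier of 72.9 kcal/mol in electronic energy above the separated molecules at B3LYP-D3(BJ)/def2-SVP in the gas phase. The climb itself comes out as a barrier of 76.0 kcal/mol in electronic energy above the complex of the two partners at ωB97M-V/def2-TZVP//B3LYP-D3(BJ)/def2-SVP in the gas phase. On its height, the blind forecast of 55.0 kcal/mol for the barrier in electronic energy above the complex of the two partners at ωB97M-V/def2-TZVP//B3LYP-D3(BJ)/def2-SVP in the gas phase lies 21.0 kcal/mol under the calculated value.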